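On the five-membered ring of `COC(=O)Oc1cccc(-[n:9]2[n:3][n:8][c:2](C)[n:1]2)c1`, four nitrogens and one carbon, two atoms carry substituents: ring carbon C2 bears a methyl group, and ring nitrogen N9 bears a benzene ring, which has a methyl carbonate group meta to N9. The other three ring atoms, N1, N3 and N8, carry no substituent, and N3 and N8 are direct neighbours in the ring. The step as drawn is `COC(=O)Oc1cccc(-[n:9]2[n:3][n:8][c:2](C)[n:1]2)c1>>COC(=O)Oc1cccc([N-:9][N+:1]#[C:2]C)c1.[N:3]#[N:8]`. As drawn, from left to right, this step is a loss of dinitrogen from a 2-substituted tetrazole to a nitrile imine.

One molecule stands on the left and two on the right. The first product, `C[C:2]#[N+:1][N-:9]c1cccc(OC(=O)OC)c1`, is an open chain in which N9, N1 and C2 stand in a row. The second, `[N:3]#[N:8]`, is dinitrogen, made of N3 and N8 alone. Two bonds break, C2-N8 and N9-N3, and these are the two ring bonds that tie the N3-N8 unit to the rest of the ring. No bond forms between atoms that were apart on the left. On the right, N3-N8 is drawn as a triple bond, and C2-N1 is drawn as a triple bond too. The tetrazole is drawn with no formal charges, while the open chain carries a negative charge on N9 and a positive charge on N1, neutral overall. The negative charge therefore sits on the nitrogen bearing the benzene ring, and the triple bond of the chain ends at the carbon bearing the methyl group.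

Both reaction energies are differences between the separate, relaxed molecules of the two sides, product side less reactant side; everything here is at B3LYP-D3(BJ)/def2-SVP in the gas phase, the geometries and harmonic frequencies too; the class is one in which one molecule becomes two. This step's reaction energy is 20.3 kcal/mol in electronic energy and 15.3 kcal/mol with zero-point energy: a correction of -5.0 kcal/mol. Every vibration keeps some energy even at absolute zero, its zero-point energy; where one molecule splits, some of its vibrations turn into translation and rotation of the two parts, which takes from the product side's zero-point energy. Leaving the class aside and counting all 8,144 computed steps in which one molecule becomes two, none larger than 24 non-hydrogen atoms, the corrections centre on a median of -3.8 kcal/mol, with four in five between -5.0 kcal/mol and -2.4 kcal/mol; without a class to go by, the estimate is the electronic reaction energy less 3.8 kcal/mol, give or take 1.4 kcal/mol. Narrowed to this class (274 counted steps) the median correction is -5.2 kcal/mol and four in five fall between -5.4 kcal/mol and -4.8 kcal/mol; the step told here stands inside that range. The reaction energy with zero-point energy of a further step of this class is estimated by its electronic reaction energy less 5.2 kcal/mol, the margin being 0.4 kcal/mol, that range's farthest reach from its median; a margin here is on the correction alone, not on the reaction energy's own accuracy. Worked on this step, the rule by the count of molecules gives 16.5 kcal/mol; computed: 15.3 kcal/mol; 1.2 kcal/mol apart, inside the count's margin of 1.4 kcal/mol. By the class's median, 20.3 kcal/mol less 5.2 kcal/mol, the estimate for this step is 15.1 kcal/mol: a gap of 0.2 kcal/mol to the computed 15.3 kcal/mol, inside the class's margin of 0.4 kcal/mol; the nearer estimate is the class's.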